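`CO[B:1](OC)[CH2:3]/[CH:7]=[CH:2]\C.FC(F)(F)[CH:5]=[O:8]`

Two methoxy groups sit on boron B1 of the boron compound, and B1 also holds the methylene carbon C3. Next to C3 stands the alkene carbon C7, double-bonded to C2, and C2 carries a methyl group; the double bond is drawn cis, with C3 and that methyl on the same side. The other molecule is trifluoroacetaldehyde: its carbonyl carbon C5 carries one hydrogen and a trifluoromethyl group, and its carbonyl oxygen is O8. The reaction as drawn is `CO[B:1](OC)[CH2:3]/[CH:7]=[CH:2]\C.FC(F)(F)[CH:5]=[O:8]>>CO[B:1](OC)[O:8][C@H:5](C(F)(F)F)[C@@H:2](C)[CH:7]=[CH2:3]`. The step drawn here, read from left to right, is an allylboration of an aldehyde.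

The boron compound is a dimethyl allylboronate, with its chain running B1, C3, C7, C2. The aldehyde carbon C5 meets the methyl-bearing alkene carbon C2, and C3, the carbon that holds boron, takes no new bond to C5. C2-C5 forms and joins the two molecules through a new carbon-carbon bond. B1-O8 forms between the boron and the carbonyl oxygen. C3-B1 breaks. C2-C7 drops to a single bond, C7-C3 rises to a double bond, and O8-C5 drops to a single bond. At the saddle point the reacting atoms B1, C3, C7, C2, C5 and O8 form a ring of six atoms, in a chair.

New in the open-chain product is a terminal vinyl group, C7 and C3, attached to C2, and a boron holding three oxygens: two methoxy groups and O8. C2 now bears a hydrogen, its methyl group, the vinyl group and C5; C5 bears a hydrogen, the trifluoromethyl group, O8 and C2. Both carbons are drawn as stereocentres.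

Geometries from B3LYP-D3(BJ)/def2-SVP; on them electronic energies in the gas phase, barriers from the complex of the two partners. From the separated molecules this step's barrier at B3LYP-D3(BJ)/def2-SVP reads -0.2 kcal/mol: the minus sign means that the saddle point lies below them; they first bind to a complex 10.0 kcal/mol below them, and from that complex the barriers here are counted. One caution: in a basis of this size each partner borrows the other's basis functions once the two are close, which lowers the complex and the transition state by a few kcal/mol against the separated molecules (basis-set superposition). From B3LYP-D3(BJ)/def2-SVP to ωB97M-V/def2-TZVP this step's barrier goes from 9.8 kcal/mol to 13.5 kcal/mol: by +3.7 kcal/mol. The 112 steps of its class computed alike show +3.5 kcal/mol in the median for that change, eight of ten between +2.6 kcal/mol and +4.8 kcal/mol: this step lies inside that span. In eight of ten or more of these steps the class's median, added to the barrier at B3LYP-D3(BJ)/def2-SVP, gave the barrier at ωB97M-V/def2-TZVP to within 1.3 kcal/mol: on a next step of the class computed alike allow for that much. On this step itself 9.8 kcal/mol with the median added gives 13.3 kcal/mol, 0.2 kcal/mol from the 13.5 kcal/mol at ωB97M-V/def2-TZVP: within that allowance; with nothing added the two barriers lie 3.7 kcal/mol apart; this step is one of the 112 steps counted.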